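Study notes on one cycloaddition, starting from the drawing. In `C[c:3]1o[c:5](C)[cH:7][cH:6]1` a methyl group sits on each of C3 and C5, the two ring carbons flanking the ring oxygen, while C6 and C7 carry hydrogens. In `Fc1cccc([CH:2]=[O:9])c1` the aldehyde carbon C2 holds one hydrogen and the aryl ring, with the fluorine meta to it, and O9 is the carbonyl oxygen. The whole step as drawn: `C[c:3]1o[c:5](C)[cH:7][cH:6]1.Fc1cccc([CH:2]=[O:9])c1>>C[C@@:3]12O[C@@:5](C)([CH:7]=[CH:6]1)[O:9][C@@H:2]2c1cccc(F)c1`.

As drawn, from left to right, this step is a hetero-Diels-Alder reaction of a diene with a heterodienophile.

Two bonds form, C3-C2 and C5-O9. C2-O9 drops to a single bond, C6-C7 rises to a double bond, and C3-C6 and C7-C5 drop to single bonds. The path taken here is the exo one, and the reacting atoms form a ring of six atoms at the transition state.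

From the structures one would expect the furan to pay for giving up its aromatic stabilisation. The forecaster reasoned that a carbonyl is a reluctant two-atom partner with a strong double bond. The methyl groups should make the furan a little more willing to react, and the fluorine should lower the carbonyl acceptor orbital a little. The forecaster expected the barrier of an uncatalysed thermal cycloaddition of an aromatic diene with a carbonyl. The forecaster thought that the lost ring stabilisation and the lost carbonyl pi bond would nearly offset the two new bonds, and that the reaction would end slightly downhill in electronic energy.

Now the energies, and first the convention: here the level is ωB97M-V/def2-TZVP//B3LYP-D3(BJ)/def2-SVP in the gas phase, energies are told in electronic energy and a barrier is measured from the separated molecules, save where something else is named. The exo path has a barrier of 21.0 kcal/mol at ωB97M-V/def2-TZVP//B3LYP-D3(BJ)/def2-SVP in the gas phase, in electronic energy, above the separated molecules. The blind forecast of 31.0 kcal/mol for the barrier in electronic energy above the separated molecules at ωB97M-V/def2-TZVP//B3LYP-D3(BJ)/def2-SVP in the gas phase turned out 10.0 kcal/mol too high.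

The separated molecules are one possible zero, and the complex that the two partners form is another. From that complex the climb comes out as a barrier of 27.2 kcal/mol at ωB97M-V/def2-TZVP//B3LYP-D3(BJ)/def2-SVP in the gas phase, in electronic energy, above the complex of the two partners. The gap between the two zeros can also be read at the level that gave the geometries. Counted from the complex of the two partners the barrier in electronic energy at B3LYP-D3(BJ)/def2-SVP in the gas phase is 7.9 kcal/mol higher than counted from the separated molecules. One caution: in a basis of this size each partner borrows the other's basis functions once the two are close, which lowers the complex and the transition state by a few kcal/mol against the separated molecules (basis-set superposition).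

Next comes the level of theory, with the structures left as they are. Keeping the structures of the saddle point and of the minima on both sides as B3LYP-D3(BJ)/def2-SVP gave them, the barrier in electronic energy above the separated molecules in the gas phase is 21.0 kcal/mol at B3LYP-D3(BJ)/def2-SVP, 20.4 kcal/mol at B3LYP-D3(BJ)/6-31G(d), 24.8 kcal/mol at B3LYP-D3(BJ)/def2-TZVP, 21.4 kcal/mol at ωB97X-D/def2-SVP and 21.0 kcal/mol at ωB97M-V/def2-TZVP. Each change can then be read on its own. With the functional kept and the basis changed, going from B3LYP-D3(BJ)/def2-SVP to B3LYP-D3(BJ)/def2-TZVP//B3LYP-D3(BJ)/def2-SVP, in electronic energy in the gas phase, raises the barrier, counted from the separated molecules, by 3.8 kcal/mol. For the other change of basis, going from B3LYP-D3(BJ)/def2-SVP to B3LYP-D3(BJ)/6-31G(d)//B3LYP-D3(BJ)/def2-SVP, in electronic energy in the gas phase, moves the barrier, counted from the separated molecules, by 0.6 kcal/mol: the two values count as about the same. Changing the functional, going from B3LYP-D3(BJ)/def2-SVP to ωB97X-D/def2-SVP//B3LYP-D3(BJ)/def2-SVP, in electronic energy in the gas phase, moves the barrier, counted from the separated molecules, by 0.4 kcal/mol: the two values count as about the same.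

Solvent comes last, in four settings. Going from the gas phase to a conductor-like polarizable continuum model of acetonitrile at B3LYP-D3(BJ)/def2-SVP, in electronic energy, moves the barrier, counted from the separated molecules, by 0.3 kcal/mol: the two values count as about the same. Alongside it, going from the gas phase to the SMD (solvation model based on density) continuum model of acetonitrile at B3LYP-D3(BJ)/def2-SVP, in electronic energy, moves the barrier, counted from the separated molecules, by 0.9 kcal/mol: the two values count as about the same. Going from the gas phase to a conductor-like polarizable continuum model of toluene at B3LYP-D3(BJ)/def2-SVP, in electronic energy, moves the barrier, counted from the separated molecules, by 0.2 kcal/mol: the two values count as about the same. And for the last setting, going from the gas phase to the SMD (solvation model based on density) continuum model of toluene at B3LYP-D3(BJ)/def2-SVP, in electronic energy, raises the barrier, counted from the separated molecules, by 1.4 kcal/mol.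

Where does the step lead? The step ends with a reaction energy of -0.1 kcal/mol at ωB97M-V/def2-TZVP//B3LYP-D3(BJ)/def2-SVP in the gas phase, in electronic energy, between the separate, relaxed molecules of the two sides. The blind forecast of -2.0 kcal/mol for the reaction energy in electronic energy between the separate, relaxed molecules of the two sides at ωB97M-V/def2-TZVP//B3LYP-D3(BJ)/def2-SVP in the gas phase turned out 1.9 kcal/mol too low, which counts as a hit. The path shows a reaction energy of 6.3 kcal/mol at ωB97M-V/def2-TZVP//B3LYP-D3(BJ)/def2-SVP in the gas phase, in electronic energy, between the minima at the two ends of the path. The same path also shows a reaction energy of 14.4 kcal/mol at B3LYP-D3(BJ)/def2-SVP in the gas phase, in electronic energy, between the minima at the two ends of the path.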